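Which bonds have to be made and broken in `N#Cc1ccc([C:8](=[O:1])[SiH3:4])cc1>>N#Cc1ccc([C:8][O:1][SiH3:4])cc1`?

The step drawn here, read from left to right, is a 1,2-shift of silicon from carbon to oxygen in an acylsilane.

Si4-O1 forms and Si4-C8 breaks. C8-O1 drops to a single bond: it is drawn double on the left and single on the right.

What is the molecule on the left? It is an acylsilane in which C8 is the carbonyl carbon. C8 has three neighbours: O1, Si4 and a carbon of a benzene ring. Si4 carries three hydrogens and no other group beyond C8. A cyano group stands on the ring, para to C8.

What is the molecule on the right? C8 has two neighbours, the ring carbon and O1, and carries no hydrogen: it is a carbene carbon, neutral as drawn. O1 bridges C8 and Si4.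

Barriers are heights above the reactant at its lowest located minimum; nothing was optimised in a solvent model: the gas-phase geometries are kept, and the energy in such a model is computed on them as they are; the barriers told here are electronic energies, all at B3LYP-D3(BJ)/def2-SVP.

This step's barrier stands at 35.8 kcal/mol in the gas phase and at 36.4 kcal/mol in a conductor-like polarizable continuum model of toluene: a change of +0.6 kcal/mol.

Across the 105 steps counted in this class, this change of medium moves the barrier by +0.5 kcal/mol in the median; +0.1 kcal/mol to +0.9 kcal/mol covers eight of ten steps; this step belongs to those counted and lies within that span.

Turning to a further step of this class, the barrier in the conductor-like model of toluene is estimated as the one in the gas phase plus 0.5 kcal/mol; the margin that goes with the estimate is 0.4 kcal/mol (so far does the span reach from its median); such a margin leaves the continuum model's own error aside; more than half of the median shift is margin here (0.4 kcal/mol of 0.5 kcal/mol): the direction carries to a further step, the size much less so.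

This step's barrier by the rule is 35.8 kcal/mol plus 0.5 kcal/mol, which is 36.3 kcal/mol; the calculation in the conductor-like model of toluene gives 36.4 kcal/mol; the two lie 0.1 kcal/mol apart, inside the margin; without the 0.5 kcal/mol of the rule the gap is 0.6 kcal/mol.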